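Question: in the step `N[C:3](=O)[N@H+:6]([O-:5])[CH3:9]>>N[C:3](=O)[NH:6][O:5][CH3:9]`, which bonds change between the labelled atoms, and how is its barrier to be estimated? Four atoms are bonded to the reacting nitrogen N6 of `[CH3:9][N@@H+:6]([O-:5])[C:3](N)=O`: the methyl carbon C9, the oxygen O5, a hydrogen and the carbonyl carbon C3, which also bears an amino group. N6 carries a formal positive charge, and O5, bonded to N6 alone, carries a formal negative charge. The class of this step gathers steps that start from one molecule, drawn from a public data set and recomputed at one level, in each of which, as here, a carbon-oxygen bond forms and a carbon-nitrogen bond breaks. The class takes in which changing bonds share an atom and leaves out all else in a structure; in size the members go up to 10 non-hydrogen atoms. The reactant is one molecule, neutral overall, with its two opposite formal charges on neighbouring atoms. N6 is drawn as a stereocentre with a defined configuration, its four substituents all different. C9 bears three hydrogens, and N6 is its only bond partner among the non-hydrogen atoms. C9-N6 breaks and C9-O5 forms, so the methyl group passes from N6 to the neighbouring O5; C9 is the atom these two changes share. The product `[CH3:9][O:5][NH:6][C:3](N)=O` is new in its C9-O5 bond: O5 now bears the methyl group, and N6 is a neutral nitrogen bearing a hydrogen, O5 and C3, with both formal charges gone. Measured from the minimum at the reactant end of the path, the two barriers share one level, B3LYP-D3(BJ)/def2-SVP in the gas phase, which also gave geometries and harmonic frequencies; in this class one molecule passes through the saddle point. A barrier with zero-point energy is the electronic barrier plus the change in the energy that vibrations retain at absolute zero. The electronic barrier of this step, 59.5 kcal/mol, becomes 57.7 kcal/mol with zero-point energy: the correction amounts to -1.8 kcal/mol. 137 steps of the class are counted: their median correction is -2.1 kcal/mol, and four of five run from -2.7 kcal/mol to -0.9 kcal/mol; this step's correction lies inside that range. To estimate a further step of this class, take 2.1 kcal/mol off its electronic barrier and expect to be within 1.2 kcal/mol, as for at least four in five counted steps. Tried on this step: 59.5 kcal/mol with 2.1 kcal/mol taken off comes to 57.4 kcal/mol; the calculation gives 57.7 kcal/mol: 0.3 kcal/mol off, inside the margin.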